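Notes on `CCC(=O)[N-:6][N+:2](C)=[CH2:7].FC(F)[C:1]#[CH:9]>>CCC(=O)[N:6]1[N:2](C)[CH2:7][CH:9]=[C:1]1C(F)F`, starting from the groups around the reacting atoms.

The step drawn here, read from left to right, is a 1,3-dipolar cycloaddition of an azomethine imine to an alkyne.

In `[CH2:7]=[N+:2](C)[N-:6]C(=O)CC`, N6 carries the formal negative charge and a propanoyl group, attached through its carbonyl carbon. N6 is bonded to N2, which carries the formal positive charge and a methyl group and is double-bonded to C7. C7 is a plain methylene end with two hydrogens and no substituent. In `[CH:9]#[C:1]C(F)F`, C1 and C9 share the triple bond: C1 carries a difluoromethyl group and C9 carries one hydrogen.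

Two bonds form. C7-C9 joins the methylene end to the alkyne carbon with the hydrogen, and N6-C1 joins the acylated nitrogen to the alkyne carbon with the difluoromethyl group. C7-N2 drops to a single bond, and C9-C1 drops to a double bond.

New in `CCC(=O)N1C(C(F)F)=CCN1C` is a five-membered ring of two nitrogens and three carbons, with no formal charge on either nitrogen and its one double bond between the two former alkyne carbons.

Geometries from B3LYP-D3(BJ)/def2-SVP; on them electronic energies in the gas phase, barriers from the separated molecules.

10.2 kcal/mol at M06-2X/def2-TZVP, 9.7 kcal/mol at ωB97M-V/def2-TZVP: this step's barrier moves by -0.5 kcal/mol between the two.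

Computed alike, 392 steps of its class show a median move of -1.1 kcal/mol; between -1.6 kcal/mol and -0.5 kcal/mol fall eight of ten moves: this step lies at the upper edge of that span.

Take the barrier at M06-2X/def2-TZVP of a next step computed alike and add the median of its class; the barrier at ωB97M-V/def2-TZVP should lie within 0.6 kcal/mol of that: of the steps counted, eight of ten or more bear that out.

If nothing is added, this step's barrier at M06-2X/def2-TZVP is 0.5 kcal/mol off the one at ωB97M-V/def2-TZVP; the sum comes to 9.1 kcal/mol with the median, 0.6 kcal/mol away: within the allowance; on this step the median added makes the miss larger, not smaller.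

None of the 392 steps counted is this step.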